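Looking at what sits on the reacting atoms, we put this on the board: `c1csc(c1)/[CH:5]=[CH:4]/C(=O)N1CCCCC1.[CH:9]1=[CH:3][CH:1]=[CH:6]C1.C(F)(F)(F)c1cc(cc(C(F)(F)F)c1)NC(=S)NC1CCCCC1>>c1c(scc1)[C@@H:5]1[C@@H:9]2[CH:3]=[CH:1][C@H:6]([C@H:4]1C(=O)N1CCCCC1)C2.c1(C(F)(F)F)cc(C(F)(F)F)cc(c1)NC(NC1CCCCC1)=S`. C4 carries the amide carbonyl, whose nitrogen closes a piperidine ring, and C5 carries the thienyl ring. In the cyclopentadiene, C9 and C6 are the outer alkene carbons, a methylene group bridges them, and C3 and C1 sit between them. The aryl cyclohexyl thiourea stands on both sides of the arrow as drawn, and its aryl ring bears two trifluoromethyl groups.

In kind, the step is a Diels-Alder reaction of an unsaturated carbonyl compound with a thiourea beside it.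

Comparing the two sides, we see new bonds form at C5-C9 and C4-C6. C4-C5 turns into a single bond, C9-C3 and C1-C6 drop to single bonds, and C3-C1 becomes double.

What would we guess from the structures? The forecaster saw the structures, the bonds that change, the method and what was asked, and no number. The forecaster reasoned that the piperidine nitrogen would donate strongly into the carbonyl, so the amide should be a weak acceptor. It thought that the thienyl group would lose conjugation as C5 pyramidalized. The forecaster argued that the substituent on C5 should also raise the barrier. The forecaster assumed that the two nitrogen hydrogens of the thiourea would bind the carbonyl oxygen and would lower the barrier. The forecaster concluded that these opposing effects would balance out in a single figure for the barrier.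

The forecaster reasoned that the bound carbonyl would make C5 the electrophilic end, and it thought that the thienyl ring could stabilize positive character there. It expected C5-C9 to be the shorter forming bond at the saddle point, and it expected the twisted amide to keep C4-C6 the longer one. It pictured a concerted but uneven transition state. A neural network potential named OrbMol v2 produced the energies and structures. The potential was built to copy ωB97M-V/def2-TZVPD. A small network trained on similar steps at the potential's target DFT level corrected geometries and energies alike.

Now we turn to the saddle point. Here the calculation has 2.14 Å for C5-C9 and 2.29 Å for C4-C6 in the transition state. The guess of 2.10 Å for C5-C9 is 0.04 Å shorter than the calculated value. As for the bond at C4, the forecast of 2.40 Å for C4-C6 is 0.11 Å longer than the calculated value. For scale, the new bonds show a C5-C9 length of 1.57 Å at the path's end and a C4-C6 distance of 1.57 Å at the product end.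

We can also read the bonds another way. The bond orders are Wiberg values, by GFN2-xTB. The forming bonds show a C5-C9 bond order of 0.33 at the saddle and a C4-C6 bond order of 0.28. The alkene of the substrate shows a C4-C5 bond order of 1.42. In the cyclopentadiene ring we read a C9-C3 bond order of 1.45, a C3-C1 bond order of 1.39 and a C1-C6 bond order of 1.49.

How high is the saddle point? Gas-phase electronic energy is meant, measured from the minimum on the reactant side; in that minimum the molecules lie together as a single complex. For the step on our board, the computation returns a 20.1 kcal/mol barrier. The blind forecast of 18.0 kcal/mol for the barrier lies 2.1 kcal/mol under the calculated value. The start is one located arrangement of the partners, in one conformer, which need not be the lowest.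

And the products? The computed step comes out with a -21.1 kcal/mol reaction energy, between the two end minima, the products staying together as one complex. A hydrogen bond that is not drawn joins a hydrogen on nitrogen of the aryl cyclohexyl thiourea to a carbonyl oxygen at all three points. Not drawn is a hydrogen bond at all three points, from another hydrogen on nitrogen of the aryl cyclohexyl thiourea to a carbonyl oxygen. The carbonyl group on the alkene lies away from the diene (exo), and the other approach is not told here.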